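`COC(=O)[N-:7]/[N+:9](C)=[N:8]/C.FC[C:3]#[CH:4]>>COC(=O)[N:7]1[N:9](C)[N:8](C)[C:3](CF)=[CH:4]1`

`C/[N:8]=[N+:9](\C)[N-:7]C1CC1.FC[C:3]#[CH:4]>>C[N:8]1[N:9](C)[N:7](C2CC2)[CH:4]=[C:3]1CF`

Read from left to right, both reactions drawn here are of one class: each is a 1,3-dipolar cycloaddition of an azimine to an alkyne.

The single change between the two structures lies on N7: the methoxycarbonyl member has a methoxycarbonyl group there, bound through its carbonyl carbon, and the cyclopropyl member has a cyclopropyl group, bound through a ring carbon. All else in the two drawings is the same. The azimine is a chain of three nitrogens, N7, N9 and N8. The central N9 bears a methyl group and the formal positive charge; N8 bears a methyl group and is double-bonded to N9; N7 bears the formal negative charge. The partner in both members is one alkyne, with a fluoromethyl group on C3 and hydrogen on C4. In both members two bonds form, N8-C3 and N7-C4. As drawn, no bond breaks. N8-N9 drops to a single bond, and C3-C4, a triple bond in the alkyne, is a double bond in the product. The varied group stands directly on N7, an atom that receives one of the new bonds. Each product is a neutral five-membered ring of N7, N9, N8, C3 and C4, with methyl groups on N9 and N8, the fluoromethyl group on C3, hydrogen on C4 and the varied group on N7.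

Both members' barriers are counted from the separated molecules; all barriers here come from one level, B3LYP-D3(BJ)/def2-SVP, in the gas phase; both kinds of energy are asked on one set of geometries, optimised at B3LYP-D3(BJ)/def2-SVP, with the harmonic frequencies from there; which barrier is the lower is said only for gaps over 1.0 kcal/mol; a zero-point-corrected energy holds the electronic energy and the zero-point energy of the harmonic vibrations.

In electronic energy the calculation gives 4.4 kcal/mol for the methoxycarbonyl member and 9.8 kcal/mol for the cyclopropyl member: the two lie 5.4 kcal/mol apart, and the methoxycarbonyl member has the lower barrier.

The barriers in the zero-point-corrected energy are 5.6 kcal/mol for the methoxycarbonyl member and 11.0 kcal/mol for the cyclopropyl member; the methoxycarbonyl member's is the lower by 5.4 kcal/mol.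

Going from electronic energy to the zero-point-corrected energy, the barrier of the methoxycarbonyl member moves by +1.2 kcal/mol, that of the cyclopropyl member by +1.2 kcal/mol: taken as the cyclopropyl member's barrier less the methoxycarbonyl member's, the gap is +5.4 kcal/mol before the change and after, no move to the tenth.

Over 532 counted pairs, made of 359 reactions of this class, by size, the median move is 0.9 kcal/mol for a barrier and 0.2 kcal/mol for a gap, and eight gaps of ten move by 0.3 kcal/mol or less; counted over the 355 pairs whose gap is called in electronic energy: the same order in the zero-point-corrected energy in 342, the other order in none, too close to call in 13; this pair is one of those counted.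

Turning to a further pair of the class, the gap in the zero-point-corrected energy is usually found within 0.3 kcal/mol of the gap in electronic energy; a barrier by itself moves by 0.9 kcal/mol in the median, at least twice as far as a gap (0.2 kcal/mol); none of these numbers says how accurate the harmonic treatment is.

This pair's gap moves by 0.0 kcal/mol, within the 0.3 kcal/mol that eight of ten keep; the pair's order holds: the methoxycarbonyl member has the lower barrier in electronic energy and in the zero-point-corrected energy.

How often such an estimate holds was counted on some computed cases of the class; for further cases it may hold less often.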